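`C1CCC(=[S:5])C1.C[C:1](=[O:9])[O:7][OH:6]`

Notes on this one, reading the drawing. The sulfur compound is a ring of five carbons, four of them methylene groups. The fifth ring carbon carries S5 through a double bond. On the peracid, C1 carries a methyl group, a doubly bonded O9 and a singly bonded O7; O7 is joined to O6, and O6 carries H6. The reaction as drawn: `C1CCC(=[S:5])C1.C[C:1](=[O:9])[O:7][OH:6]>>C1CCC(=[S:5]=[O:6])C1.C[C:1]([OH:9])=[O:7]`.

The step drawn here, read from left to right, is an oxidation of a thiocarbonyl compound at sulfur to a sulfine (a thiocarbonyl oxide) by a peracid.

Reading the two sides against each other, S5-O6 forms and H6-O9 forms, while O6-H6 breaks and O6-O7 breaks. On the acid side, O7-C1 gains double-bond character and C1-O9 drops to a single bond.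

The forecaster reasoned that S5 would be a strong nucleophile and would attack O6 readily. It expected O6-O7 to lengthen as S5-O6 formed. It also expected these two changes to define the transition state. H6 should stay on O6 at that point and should pass to O9 only once O6-O7 had broken, since O7 would then become basic. So S5-O6 should change ahead of O6-H6, and the path should run in two stages: nucleophilic attack, then proton relay. The forecaster argued that so strong a nucleophile in so exothermic a reaction should put the transition state early. The forecaster guessed a value for the barrier from the same arguments.

Conventions for everything below: the level is B3LYP-D3(BJ)/def2-SVP in the gas phase and the energies are given in electronic energy, unless something else is named; a barrier is counted from the complex of the two partners. The bond orders are of Wiberg's kind, in the IAO basis.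

Take the bonds around S5, O6 and H6. 3% into the stretch of the path in which the bonds change, the electronic energy at B3LYP-D3(BJ)/def2-SVP in the gas phase stands at 7.5 kcal/mol above the complex of the two partners; S5-O6 is 2.52 Å long (bond order 0.11), H6-O9 is 1.78 Å long (0.09), O6-H6 is 0.99 Å long (0.75), O6-O7 is 1.50 Å long (0.87).

Where does the transition state lie? The transition state comes at 39% of the stretch of the path in which the bonds change. The blind forecast that the transition state would be early holds: the four forming and breaking bonds have made 26% of their change in bond order at the transition state, on average: by that measure (under 40% early, over 60% late) it is early; where it lies on the way, in per cent of the stretch, is another measure.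

How high is that saddle point? The climb comes out as a barrier of 20.7 kcal/mol in electronic energy above the complex of the two partners at ωB97M-V/def2-TZVP//B3LYP-D3(BJ)/def2-SVP in the gas phase. On the path itself, the figure is a barrier of 12.5 kcal/mol in electronic energy above the complex of the two partners at B3LYP-D3(BJ)/def2-SVP in the gas phase. The blind forecast of 10.0 kcal/mol for the barrier in electronic energy above the complex of the two partners at B3LYP-D3(BJ)/def2-SVP in the gas phase was 2.5 kcal/mol too low.

Next, O6-O7 and the hydrogen between O6 and O9. 50% into the stretch of the path in which the bonds change, the electronic energy at B3LYP-D3(BJ)/def2-SVP in the gas phase stands at 11.8 kcal/mol above the complex of the two partners; S5-O6 is 2.06 Å long (bond order 0.57), H6-O9 is 1.66 Å long (0.15), O6-H6 is 1.02 Å long (0.71), O6-O7 is 1.93 Å long (0.39).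

The point at 50% of that stretch is not the path's end: its energy stands 59.2 kcal/mol above the minimum at the product end of the path. The calculation gives a reaction energy of -47.4 kcal/mol in electronic energy between the minima at the two ends of the path at B3LYP-D3(BJ)/def2-SVP in the gas phase.

Do the bonds change together or one after the other? The blind forecast that S5-O6 would change before O6-H6 along the path holds: along the path S5-O6 changes before O6-H6. Along the path O6-O7 changes before O6-H6, and along the path H6-O9 and O6-H6 change together.

Where does each bond reach its midpoint? O6-O7 is half changed at 41% of the stretch of the path in which the bonds change, and S5-O6 is half changed at 51% of that stretch. For the two bonds to hydrogen, H6-O9 is half changed at 88% of that stretch, and O6-H6 is half changed at 89% of that stretch.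

And the shape of the whole path? The blind forecast that the path would run in two stages does not hold: the path runs in one stage. Oxidised sulfur needs a larger basis than def2-SVP. On the same geometries the more reliable ωB97M-V/def2-TZVP gives this step a reaction energy of -56.4 kcal/mol.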